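`CO/[C:5]([CH3:1])=[CH:4]/[CH:6]=[CH:8]/F`

On the board we have a methoxy group on C5, a methyl carbon C1 right beside it, and a fluorine on the far end of the chain at C8: `CO/[C:5]([CH3:1])=[CH:4]/[CH:6]=[CH:8]/F>>CO[C:5](=[CH2:1])/[CH:4]=[CH:6]\[CH2:8]F`. Reading across the arrow, H1 starts on C1 and ends on C8, so H1-C1 breaks and H1-C8 forms. C1-C5 and C4-C6 rise to double bonds, while C5-C4 and C6-C8 drop to single bonds. C5 keeps its methoxy group and C8 keeps its fluorine.

As drawn, from left to right, this step is a [1,5]-sigmatropic hydrogen shift.

Now let us go through what a forecaster made of these structures, with no numbers in hand. The forecaster reasoned that the methoxy group on C5 would push electron density into the diene. It thought that the fluorine at the receiving end would polarise the termini in a complementary way. Both effects should trim the barrier of the parent system. For the balance of the two sides, the forecaster judged that the loss of alkene substitution and the cis geometry would cost energy. It reasoned that moving fluorine onto a saturated carbon and keeping the enol ether conjugation would partly compensate. The forecaster concluded that the step would be slightly uphill.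

Let us agree on one thing for the energies: unless the sentence names something else, read every energy as electronic energy at ωB97M-V/def2-TZVP on geometries from B3LYP-D3(BJ)/def2-SVP in the gas phase and every barrier as measured from the reactant at its lowest located minimum. Our first entry on the board is a barrier of 41.2 kcal/mol at ωB97M-V/def2-TZVP//B3LYP-D3(BJ)/def2-SVP in the gas phase, in electronic energy, above the reactant at its lowest located minimum. The blind forecast of 35.0 kcal/mol for the barrier in electronic energy above the reactant at its lowest located minimum at ωB97M-V/def2-TZVP//B3LYP-D3(BJ)/def2-SVP in the gas phase came out 6.2 kcal/mol too low.

That is one way of quoting this saddle point, so we walk along the kinds of energy. The next entry is a barrier of 38.5 kcal/mol at ωB97M-V/def2-TZVP//B3LYP-D3(BJ)/def2-SVP in the gas phase, in electronic energy with zero-point energy, above the reactant at its lowest located minimum. Then we write a barrier of 37.7 kcal/mol at ωB97M-V/def2-TZVP//B3LYP-D3(BJ)/def2-SVP in the gas phase, in enthalpy, above the reactant at its lowest located minimum. The enthalpy of activation is the enthalpy difference between the saddle point and the reactant, which brings the vibrational and thermal terms and the pressure-volume term into the bare electronic difference. Entropy enters at the next entry, where we find a barrier of 39.6 kcal/mol at ωB97M-V/def2-TZVP//B3LYP-D3(BJ)/def2-SVP in the gas phase, in free energy (harmonic, 1 atm), above the reactant at its lowest located minimum. Turning to the low modes, we write a barrier of 39.6 kcal/mol at ωB97M-V/def2-TZVP//B3LYP-D3(BJ)/def2-SVP in the gas phase, in free energy (low modes after Grimme, 1 atm), above the reactant at its lowest located minimum. The standard state comes next, with a barrier of 39.6 kcal/mol at ωB97M-V/def2-TZVP//B3LYP-D3(BJ)/def2-SVP in the gas phase, in free energy (harmonic, 1 M), above the reactant at its lowest located minimum, and beside it stands a barrier of 39.6 kcal/mol at ωB97M-V/def2-TZVP//B3LYP-D3(BJ)/def2-SVP in the gas phase, in free energy (low modes after Grimme, 1 M), above the reactant at its lowest located minimum.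

Now we hold the structures still and change the method. Keeping the structures of the saddle point and of the minima on both sides as B3LYP-D3(BJ)/def2-SVP gave them, the barrier in electronic energy above the reactant at its lowest located minimum in the gas phase is 38.3 kcal/mol at B3LYP-D3(BJ)/def2-SVP, 41.2 kcal/mol at M06-2X/6-311+G(d,p), 37.3 kcal/mol at PBE0-D3(BJ)/def2-SVP and 41.2 kcal/mol at ωB97M-V/def2-TZVP. Against the geometry's own method, going from B3LYP-D3(BJ)/def2-SVP to M06-2X/6-311+G(d,p)//B3LYP-D3(BJ)/def2-SVP, in electronic energy in the gas phase, raises the barrier, counted from the reactant at its lowest located minimum, by 2.9 kcal/mol.

Last we surround the molecule with a continuum. The barrier, counted from the reactant at its lowest located minimum, moves by 0.2 kcal/mol on the way from the gas phase into a conductor-like polarizable continuum model of acetonitrile, at B3LYP-D3(BJ)/def2-SVP, in electronic energy: the two values count as about the same. Next in the column, the barrier, counted from the reactant at its lowest located minimum, moves by 0.5 kcal/mol on the way from the gas phase into the SMD (solvation model based on density) continuum model of acetonitrile, at B3LYP-D3(BJ)/def2-SVP, in electronic energy: the two values count as about the same. Moving to the second solvent, the barrier, counted from the reactant at its lowest located minimum, moves by 0.1 kcal/mol on the way from the gas phase into a conductor-like polarizable continuum model of toluene, at B3LYP-D3(BJ)/def2-SVP, in electronic energy: the two values count as about the same. Completing the column, the barrier, counted from the reactant at its lowest located minimum, moves by 0.4 kcal/mol on the way from the gas phase into the SMD (solvation model based on density) continuum model of toluene, at B3LYP-D3(BJ)/def2-SVP, in electronic energy: the two values count as about the same.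

Where does the step lead? We note a reaction energy of 8.4 kcal/mol at B3LYP-D3(BJ)/def2-SVP in the gas phase, in electronic energy, between the minima at the two ends of the path. We also write a reaction energy of 6.1 kcal/mol at ωB97M-V/def2-TZVP//B3LYP-D3(BJ)/def2-SVP in the gas phase, in electronic energy, between the minima at the two ends of the path. We add a reaction energy of 3.7 kcal/mol at ωB97M-V/def2-TZVP//B3LYP-D3(BJ)/def2-SVP in the gas phase, in electronic energy, between the reactant and the product, each at its lowest located minimum. The blind forecast of 2.0 kcal/mol for the reaction energy in electronic energy between the reactant and the product, each at its lowest located minimum at ωB97M-V/def2-TZVP//B3LYP-D3(BJ)/def2-SVP in the gas phase came out 1.7 kcal/mol too low, which counts as a hit.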